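In `C[N:7]([CH2:2]O)[CH2:8][NH2:3]>>O[CH2:2][NH2:3].C[N:7]=[CH2:8]`, C2-N3 forms, C2-N7 breaks and C8-N3 breaks. In this step a carbon-nitrogen bond forms, two carbon-nitrogen bonds break and a carbon-nitrogen single bond becomes a double bond; the steps of its class, steps that start from one molecule, taken from a public data set and computed anew, all share this pattern of bonds between the same elements. For the class it counts which bonds change and which of them share an atom, nothing else in the molecule; no member has more than 10 non-hydrogen atoms. The one reactant, `C[N:7]([CH2:8][NH2:3])[CH2:2]O`, is an open-chain tertiary amine. Its central nitrogen, N7, carries a methyl group and two methylene carbons, C2 and C8. C2 bears a hydroxyl group beside its two hydrogens; C8 bears two hydrogens and the primary amino group, whose nitrogen is N3. In the reactant, N3 and C2 are unbonded, and the chain between them runs through C8 and N7. These four atoms are the reacting atoms, and at the saddle point they form a ring of four atoms. Two molecules leave the step. In `[NH2:3][CH2:2]O`, C2 holds the hydroxyl group and N3 on one carbon. In `[CH2:8]=[N:7]C`, C8-N7 rises to a double bond, which gives an imine with a methylene end at C8 and the methyl group on N7. Electronic energies in the gas phase, barriers from the minimum at the reactant end of the path; both levels on geometries from B3LYP-D3(BJ)/def2-SVP. The barrier of this step: 95.3 kcal/mol at M06-2X/def2-TZVP; 93.7 kcal/mol at ωB97M-V/def2-TZVP; the move, -1.6 kcal/mol. Over 162 steps of the class, computed alike, that change has a median of -1.2 kcal/mol; its middle eight tenths run from -1.9 kcal/mol to -0.5 kcal/mol: this step lies inside that span. The barrier at ωB97M-V/def2-TZVP of a next step computed alike is estimated by its barrier at M06-2X/def2-TZVP with the class's median added, give or take 0.7 kcal/mol: eight of ten or more of the counted steps lay inside. Left as it stands, this step's 95.3 kcal/mol at M06-2X/def2-TZVP lies 1.6 kcal/mol from its barrier at ωB97M-V/def2-TZVP; the class's median added gives a sum of 94.1 kcal/mol, 0.4 kcal/mol away: within the allowance. This step is itself among the 162 steps counted.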